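The structures, with the reacting atoms labelled, are `C[S@:5](=O)[O:7][CH2:3][C:9](c1c(F)c(F)c(F)c(F)c1F)=[CH2:4]>>C[S@@:5](=O)([CH2:4][C:9](c1c(F)c(F)c(F)c(F)c1F)=[CH2:3])=[O:7]`. The step drawn here, read from left to right, is a [2,3] rearrangement of an allyl sulfinate to an allyl sulfone. In the reactant, S5 carries a methyl group, a doubly bonded oxygen and O7, the singly bonded oxygen that links it to C3. C3 is a methylene carbon between O7 and C9. C9 is an alkene carbon that bears the pentafluorophenyl group, and its double bond runs to C4, a terminal methylene carbon. The reacting atoms thus make up a chain that runs from S5 through O7, C3 and C9 to C4, with S5 and C4 as its two ends. Between these ends the new bond C4-S5 forms, while C3-O7 breaks. C9-C3 rises to a double bond, C4-C9 drops to a single bond, and O7-S5 rises to a double bond. At the saddle point the reacting atoms form a ring of five atoms. In the product, C4 is a methylene carbon between S5 and C9, and C3 is the terminal methylene carbon of the alkene. S5 in the reactant carries three different substituents and is drawn with a defined configuration; in the product, O7 and the other oxygen are alike, each doubly bonded to S5. As its zero a barrier has the reactant at its lowest located minimum; the structures are the gas-phase ones throughout, and a solvent model is laid on them in single-point calculations; the level is B3LYP-D3(BJ)/def2-SVP throughout, and the kind of energy is electronic. This step's barrier is 37.8 kcal/mol in the gas phase and 34.6 kcal/mol in a conductor-like polarizable continuum model of acetonitrile; that makes a shift of -3.2 kcal/mol. Among the steps counted for the class, 96 in all, this change of medium moves the barrier by -3.2 kcal/mol in the median; -4.4 kcal/mol to -2.5 kcal/mol covers eight of ten steps; this step is one of the counted; it lies within that span. For a further step that belongs to this class, the class's rule gives that step's barrier in the conductor-like model of acetonitrile as the one in the gas phase less 3.2 kcal/mol, in most cases within 1.2 kcal/mol, the span's greatest distance from the median; such a margin leaves the continuum model's own error aside. For the step at hand, 37.8 kcal/mol less 3.2 kcal/mol gives 34.6 kcal/mol, the very value computed in the conductor-like model of acetonitrile, to the tenth; had nothing been taken off, 3.2 kcal/mol would lie between the two.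

How often such an estimate holds was counted on some computed cases of the class; for further cases it may hold less often.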